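On seeing the two structures, the forecaster thought of an ene-type transfer in which everything would happen in a single ring-shaped event. The reaction is `C=[C:8]=[N:3][CH:4](C)N.N=[C:9]=[NH:2]>>[H]/N=[C:9](\[C:8](=C)/[N:3]=[C:4](\C)N)[NH2:2]`. To fix the names, partner A is `N=[C:9]=[NH:2]`, which bears N2 and C9, and partner B is `C=[C:8]=[N:3][CH:4](C)N`, which bears N3, C4, H4 and C8. As drawn, H4 sits on C4, the saturated carbon that also carries a methyl group and an amino group. In the product the former H4 is on N2, and C8 is joined to C9. So C9-C8 forms, N2-H4 forms and C4-H4 breaks, and the reacting atoms make a ring of six at the transition state.

The forecaster reasoned that C9 should be ready to accept a new bond, and it reasoned that N2 would take up the hydrogen readily. It thought that the two nitrogen atoms next to C4 would weaken C4-H4. The forecaster argued that the amino group on C4 would also help the emerging amidine. Against this, the forecaster expected a cost from bending two cumulated carbons out of their linear shape. It judged that this cost would keep the barrier from being low. For the geometry, the forecaster assumed that the hydrogen would be caught roughly midway in its passage from carbon to nitrogen. It expected C4-H4 to be stretched past its resting length and N2-H4 to be still unfinished. From that it inferred that the transition state would be central.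

Now to the optimised saddle point, starting with the hydrogen. At the reactant end of the path the bond to be given up is an ordinary one, with C4-H4 at 1.10 Å at the reactant end of the path. The saddle point has C4-H4 at 1.32 Å at the transition state. The forecast of 1.35 Å for C4-H4 was 0.03 Å too long, which counts as a hit. On the receiving side, the structure shows N2-H4 at 1.34 Å. For this second distance, the forecast of 1.32 Å for N2-H4 was 0.02 Å too short, which counts as a hit. The carbon-carbon contact in the same structure is C9-C8 at 2.23 Å, and the path closes with C9-C8 at 1.51 Å at the product end of the path. The vibration that carries the system over the top is a single imaginary frequency of 1459i cm-1. Within it, of the stretching of the three forming and breaking bonds in the imaginary mode, N2-H4 makes up 51%, and of the stretching of the three forming and breaking bonds in the imaginary mode, C4-H4 makes up 47%.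

How far has each bond come? A word on definitions: the charges are IAO charges and the bond orders are of Wiberg's kind, in the IAO basis, at B3LYP-D3(BJ)/def2-SVP. For the bond being given up, C4-H4 stands at 50% of its change in bond order at the transition state. For the bond that receives the hydrogen, N2-H4 stands at 46% of its change in bond order. For the carbon-carbon link, C9-C8 stands at 28% of its change in bond order. Over the set, the three forming and breaking bonds have made 41% of their change in bond order on average. As for where the saddle point lies, the blind forecast that the transition state would be central holds: the transition state is central.

What does it cost to get there? For the bookkeeping, energies are given in electronic energy at ωB97M-V/def2-TZVP//B3LYP-D3(BJ)/def2-SVP in the gas phase, unless something else is named, and a barrier is counted from the complex of the two partners. Splitting the energy between the two molecules, the 15.5 kcal/mol of electronic energy to distort partner A, the 35.0 kcal/mol of electronic energy to distort partner B and the electronic interaction energy of -16.1 kcal/mol between them add up to the barrier of 34.4 kcal/mol in electronic energy above the separated molecules at B3LYP-D3(BJ)/def2-SVP in the gas phase. Between the two, the electronic distortion energy of partner B at B3LYP-D3(BJ)/def2-SVP in the gas phase, 35.0 kcal/mol, is larger than that of partner A, 15.5 kcal/mol. Very little charge moves, as partner A has taken up 0.03 e of charge at the transition state. The overall change along the path is a reaction energy in electronic energy between the minima at the two ends of the path at ωB97M-V/def2-TZVP//B3LYP-D3(BJ)/def2-SVP in the gas phase that comes to -38.8 kcal/mol. The climb itself comes out as a 50.4 kcal/mol barrier in electronic energy above the complex of the two partners at ωB97M-V/def2-TZVP//B3LYP-D3(BJ)/def2-SVP in the gas phase. The blind forecast of 28.0 kcal/mol for the barrier in electronic energy above the complex of the two partners at ωB97M-V/def2-TZVP//B3LYP-D3(BJ)/def2-SVP in the gas phase was 22.4 kcal/mol too low.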